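How high is the barrier for this ring closure, and how far does that figure shift from one calculation to the next?

Let us begin with the reactant as drawn, `CC(C)[C:2]([C-:1](C#N)[N+:6](C)=[CH2:8])=[O:3]`. C1 bears the formal negative charge and carries the cyano group. Its neighbour N6 bears the formal positive charge, carries a methyl group and is doubly bonded to the methylene carbon C8. On the other side of C1 stands the carbonyl carbon C2, which bears an isopropyl group and is doubly bonded to O3. The chain of interest therefore runs O3, C2, C1, N6, C8, with a double bond at each end and the two formal charges on the atoms between them. C8 and O3 are the two ends of that chain, and nothing joins them yet.

Now look at the whole step: `CC(C)[C:2]([C-:1](C#N)[N+:6](C)=[CH2:8])=[O:3]>>CC(C)[C:2]1=[C:1](C#N)[N:6](C)[CH2:8][O:3]1`. The new bond C8-O3 forms and closes a five-membered ring made of C1, C2, O3, C8 and N6. It is the one bond that forms, and no bond breaks. The other three bonds change order: C1-C2 rises to a double bond, N6-C8 drops to a single bond and C2-O3 drops to a single bond. No atom leaves, so reactant and product have the same formula. The product, `CC(C)[C:2]1=[C:1](C#N)[N:6](C)[CH2:8][O:3]1`, has no formal charges. In its ring, C8 stands between N6 and O3 and keeps its two hydrogens, N6 keeps its methyl group, and the double bond joins C1, with its cyano group, to C2, with its isopropyl group.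

No structure was relaxed in a solvent: each number there rests on single points at the gas-phase geometries and is set against the gas phase; energies are electronic, at B3LYP-D3(BJ)/def2-SVP, the barrier counted from the minimum at the reactant end of the path; 0.5 kcal/mol or less counts as about the same. The calculation gives this ring closure a barrier of 8.8 kcal/mol in the gas phase. The conductor-like model raises the barrier by 0.4 kcal/mol in acetonitrile and raises it by 0.2 kcal/mol in toluene: both count as about the same as in the gas phase. SMD lowers the barrier by 0.1 kcal/mol in acetonitrile and lowers it by 0.2 kcal/mol in toluene: both count as about the same as in the gas phase. For each solvent the two continuum models, the conductor-like one and SMD, give barriers within 0.5 kcal/mol of each other. By charge is meant the IAO charge. The labelled atoms are C1, C2, O3, N6 and C8 of the chain as drawn, and the bonds that change at them are C8-O3, which forms, and C1-C2, N6-C8 and C2-O3, which change order. The labelled atoms bear 0.21 e less charge, whatever its sign, at the transition state than at the reactant end of the path. In every 100 steps computed alike whose labelled atoms bear over 0.10 e less charge, signs aside, at the transition state, acetonitrile in the conductor-like model lowers the barrier in 31, raises it in 34 and leaves it about the same in 35: this step belongs to the 35 with about the same barrier; in SMD acetonitrile leaves this step's barrier about the same.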